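How high is the barrier of the step `Cl[C:6]([CH:2]=[CH2:8])=[CH2:9].c1cncc(C[CH:4]=[O:5])c1>>Cl[C:6]1=[CH:2][CH2:8][O:5][C@@H:4](Cc2cccnc2)[CH2:9]1`, and from what is it counted?

The chlorine sits on C6, which is bonded to C2 and to the methylene end C9. C2 carries the second methylene end, C8. In the other molecule, C4 is the aldehyde carbon; it is double-bonded to O5 and carries a methylene group joined to a pyridine ring. C9-C4 forms and C8-O5 forms. C6-C2 rises to a double bond, while C9-C6, C2-C8 and C4-O5 each drop to a single bond. The product holds a six-membered ring with one oxygen in it. As drawn, from left to right, this step is a hetero-Diels-Alder reaction of a diene with a heterodienophile.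

The forecaster reasoned that the carbonyl pi bond was strong and that its orbital match with the diene would be modest, so an aldehyde should be a poor partner. It thought the chlorine on C6 would do little for the reactivity of the diene. It expected a barrier typical of an aldehyde partner left without a catalyst. On the reaction energy, the forecaster reasoned that two pi bonds would be traded for two sigma bonds and a ring. It expected the step to release energy, but less than an all-carbon ring closure would, because the carbonyl pi bond should be worth more.

The setting, unless another is named: electronic energy, ωB97M-V/def2-TZVP//B3LYP-D3(BJ)/def2-SVP, the gas phase, with a barrier measured from the separated molecules. The calculation gives a barrier of 23.1 kcal/mol above the separated molecules, in electronic energy at ωB97M-V/def2-TZVP//B3LYP-D3(BJ)/def2-SVP in the gas phase. The blind forecast of 28.0 kcal/mol for the barrier in electronic energy above the separated molecules at ωB97M-V/def2-TZVP//B3LYP-D3(BJ)/def2-SVP in the gas phase was 4.9 kcal/mol too high.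

The count can also start at the complex. The same saddle point then stands at a barrier of 27.5 kcal/mol above the complex of the two partners, in electronic energy at ωB97M-V/def2-TZVP//B3LYP-D3(BJ)/def2-SVP in the gas phase. Counted from the complex of the two partners the barrier in electronic energy at B3LYP-D3(BJ)/def2-SVP in the gas phase is 6.6 kcal/mol higher than counted from the separated molecules. The depth of the complex is no sharp number here: in a double-zeta basis close partners borrow each other's basis functions, and that lowers both the complex and the transition state by a few kcal/mol against the separated molecules.

Next comes the level of theory, on unchanged geometries. The barrier in electronic energy above the separated molecules in the gas phase, always with the saddle point and the minima on both sides as optimised at B3LYP-D3(BJ)/def2-SVP, comes to 17.4 kcal/mol at B3LYP-D3(BJ)/def2-SVP, 23.4 kcal/mol at M06-2X/def2-TZVP, 22.1 kcal/mol at ωB97X-D/6-311+G(d,p), 20.7 kcal/mol at ωB97X-D/def2-SVP and 23.1 kcal/mol at ωB97M-V/def2-TZVP. As for the shifts, from B3LYP-D3(BJ)/def2-SVP to M06-2X/def2-TZVP//B3LYP-D3(BJ)/def2-SVP the barrier, counted from the separated molecules, rises by 6.0 kcal/mol; both barriers are in electronic energy in the gas phase. From B3LYP-D3(BJ)/def2-SVP to ωB97X-D/6-311+G(d,p)//B3LYP-D3(BJ)/def2-SVP the barrier, counted from the separated molecules, rises by 4.7 kcal/mol; both barriers are in electronic energy in the gas phase. From B3LYP-D3(BJ)/def2-SVP to ωB97X-D/def2-SVP//B3LYP-D3(BJ)/def2-SVP the barrier, counted from the separated molecules, rises by 3.3 kcal/mol; both barriers are in electronic energy in the gas phase.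

What remains is where the step leads. The step has a -30.0 kcal/mol reaction energy between the separate, relaxed molecules of the two sides, in electronic energy at ωB97M-V/def2-TZVP//B3LYP-D3(BJ)/def2-SVP in the gas phase. The blind forecast of -19.0 kcal/mol for the reaction energy in electronic energy between the separate, relaxed molecules of the two sides at ωB97M-V/def2-TZVP//B3LYP-D3(BJ)/def2-SVP in the gas phase was 11.0 kcal/mol too high. The path has a -25.6 kcal/mol reaction energy between the minima at the two ends of the path, in electronic energy at ωB97M-V/def2-TZVP//B3LYP-D3(BJ)/def2-SVP in the gas phase. The geometries' own level has a -23.0 kcal/mol reaction energy between the minima at the two ends of the path, in electronic energy at B3LYP-D3(BJ)/def2-SVP in the gas phase.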